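`[CH:9]#[N+:3][O-:5].O=C1CCC[CH:1]=[C:4]1F`

Two bonds have to be made and none has to be broken outright: C9-C4 forms and O5-C1 forms. Around them the drawn bonds change as well: C9-N3 drops to a double bond, and C4-C1 drops to a single bond. The whole change is written `[CH:9]#[N+:3][O-:5].O=C1CCC[CH:1]=[C:4]1F>>O=C1CCC[C@H:1]2[O:5][N:3]=[CH:9][C@@:4]12F`.

One molecule is `[CH:9]#[N+:3][O-:5]`, a chain of three heavy atoms. C9 at one end carries a single hydrogen, N3 in the middle bears the formal positive charge, and O5 at the other end bears the formal negative charge.

The other molecule is `O=C1CCC[CH:1]=[C:4]1F`. It is a six-membered carbon ring with a ketone in it, three methylene groups, and a carbon-carbon double bond beside the carbonyl carbon. C4 is the doubly bonded carbon joined directly to the carbonyl carbon, and it bears the fluorine. C1 is the other doubly bonded carbon; it carries one hydrogen and is joined to a ring methylene.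

At the transition state the reacting atoms form a ring of five atoms. The product is `O=C1CCC[C@H:1]2[O:5][N:3]=[CH:9][C@@:4]12F`. It has two fused rings: the six-membered ring with the ketone, and a five-membered ring holding one oxygen and one nitrogen side by side. Around the new ring the atoms run C1, O5, N3, C9, C4 and back to C1.

Every group stays on its atom. The fluorine remains on C4, whose four neighbours are now the fluorine, the carbonyl carbon, C1 and C9. The ketone stays joined to C4, and C1 keeps its hydrogen and its methylene neighbour. C9 keeps its hydrogen. C1 and C4 are both stereocentres in the drawn product, and they are the two ring-fusion atoms. The product carries no formal charges.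

As drawn, this reaction is a 1,3-dipolar cycloaddition of a nitrile oxide to an alkene; a card of that class is counted over 51 such reactions that we have computed ourselves, each with a path that joins its two ends; all of them pair a nitrile oxide with a cyclic enone, and vary in the group on the nitrile oxide's carbon and in the group on the double-bond carbon beside the carbonyl carbon of the cyclohexenone. A barrier counts from the separated molecules; all energies are electronic, at ωB97M-V/def2-TZVP//B3LYP-D3(BJ)/def2-SVP in the gas phase. The card's median barrier is 12.2 kcal/mol, and eight of ten of its barriers lie between 8.6 kcal/mol and 14.5 kcal/mol. With each member left out in turn, the median of the others misses its barrier by 2.0 kcal/mol on the mean and comes within two kcal/mol for 57% of them. The card's estimate for this reaction, made without it, comes to 12.1 kcal/mol. Computed for this reaction itself, the barrier is 14.2 kcal/mol. That lies inside the span of the card's middle eight tenths. The estimate came out 2.1 kcal/mol too low, a miss about as large as the card's mean error of 2.0 kcal/mol. At the saddle point, for C9-C4 the card's middle eight tenths run from 2.12 Å to 2.28 Å, the card's estimate is 2.21 Å, the calculated length 2.16 Å; for O5-C1 the card's middle eight tenths run from 2.20 Å to 2.56 Å, the card's estimate is 2.33 Å, the calculated length 2.27 Å. As judged by how far its bonds have changed, the saddle point is early.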